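Both paths start from the same pair on the board, `C[C:2](C)=[N+:4]=[N-:3]` and `Brc1ccc(C[C:1]#[CH:6])cc1`, and we keep that pair in view throughout. In the left-hand molecule C2 carries two methyl groups and is double-bonded to N4, which bears a positive formal charge; N4 is double-bonded in turn to N3, which bears a negative one. In the right-hand molecule C1 and C6 are joined by a triple bond: C6 carries a hydrogen, and C1 carries the methylene group that leads to the bromophenyl ring. The plan is shared as well. The two ends of the chain, C2 and N3, each take one alkyne carbon, two bonds form, and a ring of five atoms closes that holds C2, N4, N3, C1 and C6. On both paths C2-N4 drops to a single bond and C1-C6 drops to a double bond in the same step.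

What differs is which end goes to which carbon, so let us write the fork out. On the substituted carbon at carbon path, C2 bonds to the substituted carbon C1 and N3 bonds to C6: `C[C:2](C)=[N+:4]=[N-:3].Brc1ccc(C[C:1]#[CH:6])cc1>>C[C:2]1(C)[N:4]=[N:3][CH:6]=[C:1]1Cc1ccc(Br)cc1`. That gives `C[C:2]1(C)[N:4]=[N:3][CH:6]=[C:1]1Cc1ccc(Br)cc1`. On the substituted carbon at nitrogen path the pairing is crossed, with C2 bonding to C6 and N3 bonding to C1: `C[C:2](C)=[N+:4]=[N-:3].Brc1ccc(C[C:1]#[CH:6])cc1>>C[C:2]1(C)[N:4]=[N:3][C:1](Cc2ccc(Br)cc2)=[CH:6]1`. That gives `CC1(C)C=C(Cc2ccc(Br)cc2)N=N1`.

Three questions stand open for us. How far has each new bond come at each transition state? How high is each barrier? And what, if anything, sets the two transition states apart?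

To follow the bonds we need a scale: the bond orders are of Wiberg's kind, in the IAO basis, at B3LYP-D3(BJ)/def2-SVP. We walk the substituted carbon at carbon path up to its saddle point, where the reacting atoms form a ring of five atoms. There, C2-C1 has covered 28% of the way to its product bond order at the transition state of the substituted carbon at carbon path, and N3-C6 has covered 24% of the way to its product bond order. For the pair, the two forming bonds have made 26% of their change in bond order on average.

The substituted carbon at nitrogen path also reaches a saddle point with a ring of five reacting atoms. In the calculation, C2-C6 has covered 28% of the way to its product bond order at the transition state of the substituted carbon at nitrogen path, and N3-C1 has covered 21% of the way to its product bond order. For the pair on this path, the two forming bonds have made 24% of their change in bond order on average.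

Now we turn to the heights. Here the level is ωB97M-V/def2-TZVP//B3LYP-D3(BJ)/def2-SVP in the gas phase, energies are told in electronic energy and a barrier is measured from the separated molecules, save where something else is named. Side by side, the barrier in electronic energy above the separated molecules at ωB97M-V/def2-TZVP//B3LYP-D3(BJ)/def2-SVP in the gas phase on the substituted carbon at carbon path, 12.8 kcal/mol, and that on the substituted carbon at nitrogen path, 11.9 kcal/mol, are about the same. Written as a gap, the barrier in electronic energy above the separated molecules at ωB97M-V/def2-TZVP//B3LYP-D3(BJ)/def2-SVP in the gas phase of the substituted carbon at nitrogen path and that of the substituted carbon at carbon path lie 0.9 kcal/mol apart, which counts as about the same. For the verdict, the substituted carbon at nitrogen path and the substituted carbon at carbon path lie too close to name a winner.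

Where on the path do the two saddle points stand? The transition state is early in both paths. How do the shares of bond change compare? The mean share of their change in bond order that the two forming bonds have made at the transition state of the substituted carbon at carbon path, 26%, and that at the transition state of the substituted carbon at nitrogen path, 24%, are about the same. And how evenly do the two new bonds share the work on each path? The synchronicity at the transition state of the substituted carbon at carbon path, 0.94, is larger than that at the transition state of the substituted carbon at nitrogen path, 0.84.

What about the two ring products? The reaction energy in electronic energy between the separate, relaxed molecules of the two sides at ωB97M-V/def2-TZVP//B3LYP-D3(BJ)/def2-SVP in the gas phase on the substituted carbon at carbon path, -60.8 kcal/mol, and that on the substituted carbon at nitrogen path, -61.0 kcal/mol, are about the same.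

And how do the two barriers look at the level that gave the geometries? The barrier in electronic energy above the separated molecules at B3LYP-D3(BJ)/def2-SVP in the gas phase on the substituted carbon at carbon path, 9.5 kcal/mol, and that on the substituted carbon at nitrogen path, 8.9 kcal/mol, are about the same.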